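Start with the drawing: `C[CH:4]=[N+:3]=[N-:7].CN(C)C(=O)[CH:9]=[C:6](C)C>>CN(C)C(=O)[C@@H:9]1[C@@H:4](C)[N:3]=[N:7][C:6]1(C)C`. C4 carries one methyl group and one hydrogen and is the carbon end of the diazo unit, with N3 next to it and N7 at the end of the chain. In the alkene, C9 carries one hydrogen and the dimethylamide group, and C6 carries two methyl groups. C4-C9 and N7-C6 are the new bonds, and they close a five-membered ring of C4, N3, N7, C6 and C9.

As drawn, from left to right, this step is a 1,3-dipolar cycloaddition of a diazo compound to an alkene.

The forecaster reasoned that the more natural partner for C4 would be C6. It reasoned that putting N7 onto that substituted carbon would raise the barrier. The forecaster thought that the amide would activate the alkene only weakly and that the two methyl groups on C6 would deactivate it further. It expected a barrier above that of a plain diazo compound meeting an open acceptor alkene. The forecaster expected a strongly negative reaction energy because two pi bonds would be traded for two sigma bonds and the diazo group would become a stable azo unit. It also expected the methyl groups and other substituents on the new ring to trim that gain somewhat.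

Now for the calculation. Here the level is ωB97M-V/def2-TZVP//B3LYP-D3(BJ)/def2-SVP in the gas phase, energies are told in electronic energy and a barrier is measured from the separated molecules, save where something else is named. The saddle point of this step comes out with a barrier of 12.6 kcal/mol at ωB97M-V/def2-TZVP//B3LYP-D3(BJ)/def2-SVP in the gas phase, in electronic energy, above the separated molecules. The blind forecast of 22.0 kcal/mol for the barrier in electronic energy above the separated molecules at ωB97M-V/def2-TZVP//B3LYP-D3(BJ)/def2-SVP in the gas phase was 9.4 kcal/mol too high.

Next comes the kind of energy. With zero-point energy included, the step has a barrier of 14.2 kcal/mol at ωB97M-V/def2-TZVP//B3LYP-D3(BJ)/def2-SVP in the gas phase, in electronic energy with zero-point energy, above the separated molecules. Enthalpy gives a barrier of 13.4 kcal/mol at ωB97M-V/def2-TZVP//B3LYP-D3(BJ)/def2-SVP in the gas phase, in enthalpy, above the separated molecules. The free energy of activation is the free energy of the saddle point minus that of the starting molecules at a chosen temperature and standard state. The harmonic treatment gives a barrier of 27.4 kcal/mol at ωB97M-V/def2-TZVP//B3LYP-D3(BJ)/def2-SVP in the gas phase, in free energy (harmonic, 1 atm), above the separated molecules. The treatment of low modes gives a barrier of 27.8 kcal/mol at ωB97M-V/def2-TZVP//B3LYP-D3(BJ)/def2-SVP in the gas phase, in free energy (low modes after Grimme, 1 atm), above the separated molecules. A change of standard state gives a barrier of 25.5 kcal/mol at ωB97M-V/def2-TZVP//B3LYP-D3(BJ)/def2-SVP in the gas phase, in free energy (harmonic, 1 M), above the separated molecules. With the low modes treated as well, the same change gives a barrier of 25.9 kcal/mol at ωB97M-V/def2-TZVP//B3LYP-D3(BJ)/def2-SVP in the gas phase, in free energy (low modes after Grimme, 1 M), above the separated molecules.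

Now the method. Keeping the structures of the saddle point and of the minima on both sides as B3LYP-D3(BJ)/def2-SVP gave them, the barrier in electronic energy above the separated molecules in the gas phase is 9.3 kcal/mol at B3LYP-D3(BJ)/def2-SVP, 11.9 kcal/mol at M06-2X/6-311+G(d,p), 10.8 kcal/mol at M06-2X/6-31G(d), 8.6 kcal/mol at PBE0-D3(BJ)/def2-SVP and 12.6 kcal/mol at ωB97M-V/def2-TZVP. Each of these can be held against the level that made the geometries. With B3LYP-D3(BJ)/def2-SVP as the reference, M06-2X/6-311+G(d,p)//B3LYP-D3(BJ)/def2-SVP gives a barrier, counted from the separated molecules, that is 2.6 kcal/mol higher, in electronic energy in the gas phase. In the same way, with B3LYP-D3(BJ)/def2-SVP as the reference, M06-2X/6-31G(d)//B3LYP-D3(BJ)/def2-SVP gives a barrier, counted from the separated molecules, that is 1.5 kcal/mol higher, in electronic energy in the gas phase. The third comparison is this: with B3LYP-D3(BJ)/def2-SVP as the reference, PBE0-D3(BJ)/def2-SVP//B3LYP-D3(BJ)/def2-SVP moves the barrier, counted from the separated molecules, by no more than 0.7 kcal/mol, in electronic energy in the gas phase: the two values count as about the same.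

That leaves where the step leads. The separated molecules give a reaction energy of -42.5 kcal/mol at ωB97M-V/def2-TZVP//B3LYP-D3(BJ)/def2-SVP in the gas phase, in electronic energy, between the separate, relaxed molecules of the two sides. The blind forecast of -33.0 kcal/mol for the reaction energy in electronic energy between the separate, relaxed molecules of the two sides at ωB97M-V/def2-TZVP//B3LYP-D3(BJ)/def2-SVP in the gas phase was 9.5 kcal/mol too high. The path gives a reaction energy of -36.7 kcal/mol at ωB97M-V/def2-TZVP//B3LYP-D3(BJ)/def2-SVP in the gas phase, in electronic energy, between the minima at the two ends of the path. The same path also gives a reaction energy of -27.1 kcal/mol at B3LYP-D3(BJ)/def2-SVP in the gas phase, in electronic energy, between the minima at the two ends of the path.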